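Let us begin with what is on the board: `o1[cH:7][cH:8][cH:4][cH:6]1.O=[N+]([O-])[CH:1]=[CH2:3]>>O=[N+]([O-])[C@@H:1]1[C@@H:6]2O[C@@H:7]([CH:8]=[CH:4]2)[CH2:3]1`. The five-membered ring of `[cH:4]1[cH:8][cH:7]o[cH:6]1` holds one oxygen. C6 and C7 are the two carbons bonded to that oxygen, and C4 and C8 link them along the rest of the ring. On `[CH2:3]=[CH:1][N+](=O)[O-]` the nitro group sits on C1, and C3 is a methylene end. Each of the four carbons that will meet otherwise carries only hydrogen.

Now we read off what must change. Two bonds form, C7-C3 and C6-C1. C3-C1 drops to a single bond. C7-C8 and C4-C6 each drop to a single bond, and C8-C4 rises to a double bond. At the transition state the reacting atoms form a ring of six.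

Where, then, is the fork? Both paths make the same bonds, so we tell them apart by name, exo and endo, with the nitro group as the reference group for both names. The exo path ends at `O=[N+]([O-])[C@H]1C[C@@H]2C=C[C@H]1O2`, and the endo path ends at `O=[N+]([O-])[C@H]1C[C@H]2C=C[C@@H]1O2`.

What would one expect from these drawings alone? The forecaster reasoned that a dienophile this small would pay little in either orientation. The forecaster judged that the electronic preference should dominate. The forecaster thought that the nitro group on the endo path would stabilise the saddle point through overlap with the diene carbons. The forecaster argued that on the exo path the lone pairs of the bridging oxygen would repel the nitro oxygens. The forecaster expected that the endo path would have the lower barrier. The forecaster judged that the margin should be modest, since cycloadditions of this diene would discriminate weakly.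

What follows is electronic energy at ωB97M-V/def2-TZVP on geometries from B3LYP-D3(BJ)/def2-SVP in the gas phase, with each barrier counted from the separated molecules, wherever nothing else is named. On the two barriers, the blind forecast that the endo path would have the lower barrier holds: the barrier in electronic energy above the separated molecules at ωB97M-V/def2-TZVP//B3LYP-D3(BJ)/def2-SVP in the gas phase on the exo path, 17.2 kcal/mol, is higher than that on the endo path, 15.3 kcal/mol. The blind forecast of 1.5 kcal/mol for the gap by which the endo path would lie below the other, both barriers taken in electronic energy above the separated molecules at ωB97M-V/def2-TZVP//B3LYP-D3(BJ)/def2-SVP in the gas phase, came out 0.4 kcal/mol too small, which counts as a hit.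

Setting the two paths side by side, the barrier in electronic energy above the separated molecules at ωB97M-V/def2-TZVP//B3LYP-D3(BJ)/def2-SVP in the gas phase of the endo path lies 1.9 kcal/mol below that of the exo path, and the endo path is favoured over the exo path, of the paths computed. For the geometries themselves, the barrier in electronic energy above the separated molecules at B3LYP-D3(BJ)/def2-SVP in the gas phase on the endo path, 11.0 kcal/mol, is lower than that on the exo path, 13.6 kcal/mol. On the product side, the reaction energy in electronic energy between the separate, relaxed molecules of the two sides at ωB97M-V/def2-TZVP//B3LYP-D3(BJ)/def2-SVP in the gas phase on the exo path, -16.0 kcal/mol, and that on the endo path, -16.6 kcal/mol, are about the same.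

What sets the two saddle points apart? We take each path alone and then lay one over the other. By bond order is meant the Wiberg bond order in the IAO basis, by charge the IAO charge, at B3LYP-D3(BJ)/def2-SVP. The exo saddle point shows lengths of 1.96 Å for C7-C3 and 2.31 Å for C6-C1 at the exo transition state. At the exo transition state, C7-C3 is further along than C6-C1. The endo saddle point shows lengths of 1.91 Å for C7-C3 and 2.41 Å for C6-C1 at the endo transition state. C7-C3 is further along than C6-C1 at the endo transition state. As for the position along the path, the transition state is central in both paths.

Now we compare bond by bond across the pair. For the bond at the methylene end, C7-C3 at the endo transition state, 1.91 Å, is shorter than that bond at the exo transition state, 1.96 Å. For the bond at the nitro-bearing carbon, C6-C1 at the exo transition state, 2.31 Å, is shorter than that bond at the endo transition state, 2.41 Å. On the charges, the two paths are about the same in the charge on C7, the charge on C6, the charge on C3 and the charge on C1, all at the transition state.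

Does the C6-C1 distance at the transition state go along with the barrier here?

In this pair the lower barrier in electronic energy above the separated molecules at ωB97M-V/def2-TZVP//B3LYP-D3(BJ)/def2-SVP in the gas phase goes with the longer C6-C1 distance at the transition state.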